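Bonds to make in `FC(F)(F)[C:5]#[N+:3][N-:8]c1ccccc1.Cl[C:9]#[CH:2]>>FC(F)(F)[c:5]1[n:3][n:8](-c2ccccc2)[c:9](Cl)[cH:2]1`: C5-C2 forms, joining the carbon end of one molecule to the hydrogen-bearing carbon of the other, and N8-C9 forms, joining the nitrogen end to the chlorine-bearing carbon; nothing is drawn as breaking. Worth keeping the two molecules straight. The first is an open chain of three reacting atoms: C5 is triple-bonded to N3, and N3 is singly bonded to N8. N3 carries a formal positive charge and N8 a formal negative charge. A trifluoromethyl group sits on C5 and a phenyl group sits on N8. The second molecule is chloroethyne, with C9 triple-bonded to C2; C9 bears the chlorine and C2 bears one hydrogen. The product is a neutral five-membered ring of C5, N3, N8, C9 and C2, with the formal charges gone and C5-N3 and C2-C9, both drawn triple at the start, now ring bonds. Note for later, the neighbours in the ring compound: C5 has N3, C2 and the trifluoromethyl carbon; N8 has N3, C9 and the phenyl group; C9 has N8, C2 and chlorine; C2 has C5, C9 and hydrogen. N3 has its two ring neighbours and bears no substituent.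

The numbers of 30 reactions of our own computing, each, as drawn, a 1,3-dipolar cycloaddition of a nitrile imine to an alkyne, stand together on a card (a summary in numbers, counted over reactions of one class) of this reaction's class; all of them pair a nitrile imine with a terminal alkyne; for each the path counted is the one that bonds the substituted carbon of the alkyne to the nitrogen end of the dipole. Measured from the separated molecules, every barrier here is an electronic energy at ωB97M-V/def2-TZVP//B3LYP-D3(BJ)/def2-SVP in the gas phase. From 1.4 kcal/mol to 8.8 kcal/mol run the middle eight tenths of the card's barriers; the median of all is 6.0 kcal/mol. With each member left out in turn, the median of the others misses its barrier by 2.5 kcal/mol on the mean and comes within two kcal/mol for 47% of them. For this reaction, left out of the count, the card says 6.0 kcal/mol. This reaction's own calculation finds a barrier of 8.3 kcal/mol. Held against the range that eight in ten of the card's barriers fill, this barrier lies inside it. Estimate and calculation lie 2.3 kcal/mol apart, the estimate too low; on the mean the card errs by 2.5 kcal/mol, so this miss is about as large. At the saddle point, C5-C2 measures 2.24 Å to 2.35 Å in eight of ten of the card's reactions, 2.29 Å by the card's estimate and 2.31 Å in the calculation; N8-C9 measures 2.45 Å to 2.70 Å in eight of ten of the card's reactions, 2.62 Å by the card's estimate and 2.59 Å in the calculation.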